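`[CH:7]#[N+:5][S-:2].c1coc([CH:9]=[O:6])n1`

The single change between the two reactions is the group on C7: hydrogen in `[CH:7]#[N+:5][S-:2]`, methyl in `C[C:7]#[N+:5][S-:2]`. The partner, `[O:6]=[CH:9]c1ncco1`, is the same in both. In each reaction the chain of three atoms C7, N5 and S2 adds across the aldehyde group of that partner, whose carbon is C9 and whose oxygen is O6. C7-O6 forms, S2-C9 forms, and O6-C9 drops to a single bond. C7-N5, drawn triple in the reactant, is drawn double in the product. The products `[CH:7]1=[N:5][S:2][C@@H:9](c2ncco2)[O:6]1` and `C[C:7]1=[N:5][S:2][C@H:9](c2ncco2)[O:6]1` each contain a new five-membered ring. The group that varies sits directly on C7, an atom that gains a bond, and S2 lies at the other end of the chain, with N5 between the two.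

Two questions open up from these structures. What does the group on C7 do to the barrier? And does the transition state differ at C7-O6, the bond on the substituted carbon, at S2-C9, at the other end of the chain, or at both?

Energies enter here, and unless something else is named, an energy here is an electronic energy at ωB97M-V/def2-TZVP on geometries from B3LYP-D3(BJ)/def2-SVP in the gas phase, and a barrier is counted from the separated molecules. Going from the hydrogen member to the methyl member lowers the barrier in electronic energy above the separated molecules at ωB97M-V/def2-TZVP//B3LYP-D3(BJ)/def2-SVP in the gas phase by 3.6 kcal/mol, from 4.5 kcal/mol to 0.9 kcal/mol. Beside this stands a second pair of barriers: the barrier in electronic energy above the separated molecules at B3LYP-D3(BJ)/def2-SVP in the gas phase for the methyl member, -1.7 kcal/mol, is lower than that for the hydrogen member, 1.4 kcal/mol. At the end of the step, the reaction energy in electronic energy between the separate, relaxed molecules of the two sides at ωB97M-V/def2-TZVP//B3LYP-D3(BJ)/def2-SVP in the gas phase for the hydrogen member, -41.9 kcal/mol, is lower than that for the methyl member, -40.8 kcal/mol.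

Now the transition states, and with them the bonds. The bond orders are of Wiberg's kind, in the IAO basis, at B3LYP-D3(BJ)/def2-SVP. Along the path, the transition state is early in both members. The substituted carbon comes next, with C7-O6 as the bond that touches the change directly. How far has it come, and how evenly do the two new bonds share the change? The two members are about the same in the C7-O6 distance, the mean share of their change in bond order that the two forming bonds have made and the synchronicity, all at the transition state. Within the hydrogen member, which of the two new bonds has come further? In its optimised structure, at the transition state of the hydrogen member, S2-C9 and C7-O6 are about equally far along. S2-C9, at the other end of the chain from the group, is the remaining bond to compare across the pair. Set side by side, S2-C9 at the transition state of the methyl member, 2.57 Å, is shorter than that bond at the transition state of the hydrogen member, 2.68 Å.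

Does the barrier go along with the S2-C9 distance at the transition state in this pair?

In this pair the lower barrier in electronic energy above the separated molecules at ωB97M-V/def2-TZVP//B3LYP-D3(BJ)/def2-SVP in the gas phase goes with the shorter S2-C9 distance at the transition state.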